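Take this reaction and read it with me: `C[C:6](=[O:9])[CH:8]=[C:10]=[O:2].C[C:1](c1cccc(C(F)(F)F)c1)=[O:4]>>C[C:6]1=[CH:8][C:10](=[O:2])[O:4][C@:1](C)(c2cccc(C(F)(F)F)c2)[O:9]1`. The step drawn here, read from left to right, is a [4+2] cycloaddition of an alpha-oxoketene with a carbonyl compound to a 1,3-dioxin-4-one.

Which bonds have to be made? O9-C1 and C10-O4, and each joins one molecule to the other. Which have to be broken? As drawn, no pair of atoms comes apart. C1-O4 drops to a single bond, O9-C6 drops to a single bond, and C8-C10 drops to a single bond, while C6-C8 rises to a double bond.

What are you looking at on the left? The first molecule has a chain of four carbons. A methyl group sits on C6, which also carries O9 as a ketone oxygen; C8 bears one hydrogen; and C10 is the ketene carbon, with O2 on it. The atoms O9, C6, C8 and C10 form a row, and O9 and C10 are its two ends. The second molecule is a ketone: C1 carries O4, a methyl group and a benzene ring, and that ring has a trifluoromethyl group meta to C1.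

And on the right? You have one molecule with a six-membered ring, made of O9, C1, O4, C10, C8 and C6. C1 now bears two ring oxygens, O4 and O9, beside its methyl group and its aryl ring, and the drawing gives it one defined configuration. C10 bears O2 as a carbonyl oxygen outside the ring, and O4 as its ring oxygen. C6 bears a methyl group and O9.

All energies are electronic energies in the gas phase; both levels are run on one set of geometries, from B3LYP-D3(BJ)/def2-SVP; by reaction energy is meant the difference between the separate, relaxed molecules of the two sides. This step's reaction energy is -21.0 kcal/mol at B3LYP/def2-SVP and -29.4 kcal/mol at B3LYP-D3(BJ)/def2-SVP; that is a shift of -8.4 kcal/mol. For this class (473 counted steps), the shift has its median at -6.1 kcal/mol; -7.6 kcal/mol to -4.3 kcal/mol holds eight of ten; this step is among those counted and lies under that span. As to a further step of the class, take 6.1 kcal/mol off the value at B3LYP/def2-SVP, and the result estimates its reaction energy at B3LYP-D3(BJ)/def2-SVP, usually to within 1.8 kcal/mol, as far as that span reaches from the median; the margin tells how well the one level can stand in for the other in this class, not how accurate either is. On this step: -21.0 kcal/mol less 6.1 kcal/mol gives -27.1 kcal/mol; at B3LYP-D3(BJ)/def2-SVP the calculation gives -29.4 kcal/mol; 2.3 kcal/mol apart, outside the margin.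

How often such an estimate holds was counted on some computed cases of the class; for further cases it may hold less often.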